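Start with what the drawing gives. The nitrogen partner `C/[N:6]=[N+:1](\C)[N-:9]C(=O)C(F)(F)F` carries a methyl group on N6, a methyl group on N1 and a trifluoroacetyl group on N9. N1 sits in the middle of the chain, between N6 and N9, with the formal plus charge, and N9 has the formal minus charge. The methyl member brings in the alkene `C[CH:7]=[CH2:5]`, with a methyl group on C7. The methoxycarbonyloxy member brings in `COC(=O)O[CH:7]=[CH2:5]`, where that group is tied to C7 through an oxygen. C5 is a methylene end in both alkenes.

The reaction of the methyl member is drawn as `C/[N:6]=[N+:1](\C)[N-:9]C(=O)C(F)(F)F.C[CH:7]=[CH2:5]>>C[N:6]1[N:1](C)[N:9](C(=O)C(F)(F)F)[CH2:5][C@H:7]1C`. In both members, N6-C7 and N9-C5 form, while N6-N1 and C7-C5 drop to single bonds. The two reactions differ in one group, and that group stands directly on C7, an atom that gains a bond. N9 gains a bond too, and its trifluoroacetyl group is the same in both members.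

The forecaster reasoned that the trifluoroacetyl group would drain the nitrogen chain of electrons, and that the filled orbital of the alkene would carry the reaction. It reasoned that a methyl group on C7 would raise that orbital weakly. The forecaster expected the oxygen on C7 to push its lone pair into the alkene more strongly, even with part of that donation diverted into the group's carbonyl. The forecaster concluded that the methoxycarbonyloxy member should have the lower barrier. It expected the inductive pull of the group to limit the margin.

Barriers are counted from the separated molecules; unless something else is named they are given in electronic energy, in the gas phase, at ωB97M-V/def2-TZVP//B3LYP-D3(BJ)/def2-SVP. Each member's transition state is the endo one; the exo paths are not compared here. The blind forecast that the methoxycarbonyloxy member would have the lower barrier does not hold: the barrier in electronic energy above the separated molecules at ωB97M-V/def2-TZVP//B3LYP-D3(BJ)/def2-SVP in the gas phase for the methoxycarbonyloxy member, 16.9 kcal/mol, is higher than that for the methyl member, 15.0 kcal/mol. On the size of the gap, the blind forecast of 2.0 kcal/mol for the gap by which the methoxycarbonyloxy member would lie below the other, both barriers taken in electronic energy above the separated molecules at ωB97M-V/def2-TZVP//B3LYP-D3(BJ)/def2-SVP in the gas phase, came out 3.9 kcal/mol too large. From one member to the other, the barrier in electronic energy above the separated molecules at ωB97M-V/def2-TZVP//B3LYP-D3(BJ)/def2-SVP in the gas phase of the methoxycarbonyloxy member lies 1.9 kcal/mol above that of the methyl member.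

Now the transition states. The group stands on C7, and the bond to look at next is N6-C7. N6-C7 at the transition state of the methyl member, 2.14 Å, is longer than that bond at the transition state of the methoxycarbonyloxy member, 2.10 Å. Then comes the bond at the other end of the alkene: N9-C5 at the transition state of the methyl member, 2.10 Å, is longer than that bond at the transition state of the methoxycarbonyloxy member, 2.04 Å. Within the methyl member, N9-C5 at the transition state of the methyl member, 2.10 Å, is shorter than N6-C7, 2.14 Å. Within the methoxycarbonyloxy member, N9-C5 at the transition state of the methoxycarbonyloxy member, 2.04 Å, is shorter than N6-C7, 2.10 Å.

Lengths are one measure, and bond orders are another; the bond orders are of Wiberg's kind, in the IAO basis, at B3LYP-D3(BJ)/def2-SVP. At the transition state of the methyl member, N6-C7 and N9-C5 are about equally far along. At the transition state of the methoxycarbonyloxy member, N9-C5 and N6-C7 are about equally far along. The two members are about the same in the share of its change in bond order that N6-C7 has made and the share of its change in bond order that N9-C5 has made, all at the transition state.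

Where does the step end? The reaction energy in electronic energy between the separate, relaxed molecules of the two sides at ωB97M-V/def2-TZVP//B3LYP-D3(BJ)/def2-SVP in the gas phase for the methoxycarbonyloxy member, -53.5 kcal/mol, is lower than that for the methyl member, -45.6 kcal/mol. Back to the barriers for one more look: the barrier in electronic energy above the separated molecules at B3LYP-D3(BJ)/def2-SVP in the gas phase for the methyl member, 6.2 kcal/mol, and that for the methoxycarbonyloxy member, 5.9 kcal/mol, are about the same.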